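`c1ccc([N-:5][N+:9]#[CH:1])cc1.COC[C:7]#[CH:4]`

Five atoms, C1, N9, N5, C7 and C4, make up the ring in which the bonds change, and the reaction as drawn is `c1ccc([N-:5][N+:9]#[CH:1])cc1.COC[C:7]#[CH:4]>>COC[c:7]1[n:5](-c2ccccc2)[n:9][cH:1][cH:4]1`. As drawn, from left to right, this step is a 1,3-dipolar cycloaddition of a nitrile imine to an alkyne.

On the left stands `c1ccc([N-:5][N+:9]#[CH:1])cc1`. A phenyl group sits on N5, which carries the formal negative charge. N5 is joined to N9, which carries the formal positive charge, and N9 is joined by a triple bond to C1, which bears one hydrogen. Beside it stands `COC[C:7]#[CH:4]`, with a triple bond between C7 and C4. C4 is the terminal carbon and bears one hydrogen, and C7 bears the methoxymethyl group.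

Two bonds form: C1-C4 and N5-C7. Each joins an atom of one reactant to an atom of the other, so a ring closes. The drawn product is `COC[c:7]1[n:5](-c2ccccc2)[n:9][cH:1][cH:4]1`. Going round its ring, C1 is joined to C4, C4 to C7, C7 to N5, N5 to N9 and N9 back to C1. The phenyl group stays on N5 and the methoxymethyl group stays on C7. C1-N9 and C4-C7, each drawn as a triple bond on the left, are ring bonds on the right.

The structures fix which atoms meet. They leave open the height of the climb, the place of the transition state and the order in which the bonds change. For these the calculation has to speak. Here the level is B3LYP-D3(BJ)/def2-SVP in the gas phase, energies are told in electronic energy and a barrier is measured from the complex of the two partners, save where something else is named. The charges are IAO charges and the bond orders are of Wiberg's kind, in the IAO basis.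

How high does the transition state stand? The calculation gives a barrier of 9.1 kcal/mol at B3LYP-D3(BJ)/def2-SVP in the gas phase, in electronic energy, above the complex of the two partners. Beside it stands a barrier of 11.6 kcal/mol at ωB97M-V/def2-TZVP//B3LYP-D3(BJ)/def2-SVP in the gas phase, in electronic energy, above the complex of the two partners.

Where on the path does the transition state lie? 17% of the stretch of the path in which the bonds change lies before the transition state. At the transition state the two forming bonds stand, on average, at 15% of their change in bond order; under 40% counts as early and over 60% as late, so it is early; the per cent of the stretch measures something else, the place on the way.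

The distances to watch along the path are C1-C4 and N5-C7: the point at 25% of the stretch of the path in which the bonds change has an electronic energy at B3LYP-D3(BJ)/def2-SVP in the gas phase of 7.5 kcal/mol above the complex of the two partners, with 2.11 Å for C1-C4 (bond order 0.40), 2.51 Å for N5-C7 (0.22).

Do the two new bonds change together, or one after the other? Along the path N5-C7 lags behind C1-C4. C1-C4 reaches half of its change at 36% of the stretch of the path in which the bonds change, and N5-C7 reaches half of its change at 58% of that stretch. The path runs in one stage.

The same two pairs of atoms, C1 with C4 and N5 with C7, are the ones to read once more: the point at 99% of the stretch of the path in which the bonds change has an electronic energy at B3LYP-D3(BJ)/def2-SVP in the gas phase of 82.5 kcal/mol below the complex of the two partners, with 1.43 Å for C1-C4 (bond order 1.27), 1.45 Å for N5-C7 (1.15).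

The point at 99% of that stretch is not the path's end: its energy stands 19.4 kcal/mol above the minimum at the product end of the path. The step has a reaction energy of -101.9 kcal/mol at B3LYP-D3(BJ)/def2-SVP in the gas phase, in electronic energy, between the minima at the two ends of the path.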